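Student: When the boron in this molecule moves from carbon to nitrogen, what does the path look like, and how high does it climb?

Tutor: Let us take it slowly and start from the drawing, which is all you have in front of you at this stage. The reaction as drawn is `C[B:1](c1ccc(F)cc1)[CH2:2][C:4]#[N:6]>>C[B:1](c1ccc(F)cc1)[N:6]=[C:4]=[CH2:2]`.

Read off what sits on each reacting atom on the left side. B1 carries three groups: a methyl group, a fluorophenyl ring and the methylene carbon C2. C2 has two hydrogens besides its bond to B1, and it is joined to C4. C4 is the carbon of the cyano group, and N6 is bonded to it by a triple bond. Now the right side. B1 still holds the methyl group and the ring, and its third partner is N6. C2 is now a methylene end, double-bonded to C4, and C4 is double-bonded to N6 as well.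

As drawn, from left to right, this step is a 1,3 shift of boron from carbon to nitrogen in alpha-boryl nitriles.

The drawing demands two changes at boron: B1-N6 forms and B1-C2 breaks. The chain is drawn differently too: C2-C4 gains double-bond character, and C4-N6 is drawn triple on the left and double on the right. The atoms C2, C4 and N6 make a chain of three, and B1 moves from one end of that chain to the other.

What stays open needs the calculation. First the ground rules for the numbers we are about to use: unless something else is named, an energy here is an electronic energy at B3LYP-D3(BJ)/def2-SVP in the gas phase and a barrier is counted from the minimum at the reactant end of the path. For the bonds, the bond orders are of Wiberg's kind, in the IAO basis.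

How high is the barrier that B1 has to pass on its way from C2 to N6? The calculation finds a barrier that comes to 28.1 kcal/mol in electronic energy above the minimum at the reactant end of the path at B3LYP-D3(BJ)/def2-SVP in the gas phase. Right beside it stands a barrier that comes to 27.5 kcal/mol in electronic energy above the minimum at the reactant end of the path at ωB97M-V/def2-TZVP//B3LYP-D3(BJ)/def2-SVP in the gas phase.

Where on the path does the transition state lie? The transition state comes at 47% of the stretch of the path in which the bonds change.

And how far have the bonds at B1 changed in order at that point? At the transition state the two forming and breaking bonds stand, on average, at 53% of their change in bond order; under 40% counts as early and over 60% as late, so it is central; the per cent of the stretch measures something else, the place on the way. The path runs in one stage.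

Now turn to the two bonds at boron, B1-N6 and B1-C2, as the path goes on: once 50% of the stretch of the path in which the bonds change lies behind, the electronic energy at B3LYP-D3(BJ)/def2-SVP in the gas phase has come to 27.9 kcal/mol above the minimum at the reactant end of the path; B1-N6 measures 1.67 Å (bond order 0.64), B1-C2 measures 2.14 Å (0.38).

Stay with the same atoms, B1, N6 and C2, for the next look: once 98% of that stretch lies behind, the energy has come to 10.2 kcal/mol; B1-N6 measures 1.48 Å (bond order 0.99), B1-C2 measures 3.13 Å (0.03).

From the point at 98% of that stretch the energy has 17.4 kcal/mol yet to fall to the minimum at the product end of the path. For the whole step, the calculation gives a reaction energy that comes to -7.2 kcal/mol in electronic energy between the minima at the two ends of the path at B3LYP-D3(BJ)/def2-SVP in the gas phase. B3LYP-D3(BJ)/def2-SVP puts this step's reaction energy too low: on the same geometries ωB97M-V/def2-TZVP gives -0.2 kcal/mol.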